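The question is what separates the chair path from the boat path in the rearrangement of `O=[N+]([O-])c1cccc(/[CH:8]=[CH:2]\[O:9][CH2:6][CH:1]=[CH2:3])c1`, and how high the barrier is on each.

Start with the groups as drawn. C8 carries the aryl ring, whose nitro group stands meta to C8, and a double bond joins C8 to C2. C2 carries O9, and the aryl ring and O9 lie cis across that double bond. O9 is bonded to C6, a methylene carbon. C6 is bonded to C1, and a second double bond joins C1 to C3, the terminal methylene carbon of the allyl group. C1, C3 and C6 carry only hydrogen besides the atoms of this chain. The six atoms C8, C2, O9, C6, C1 and C3 thus form a chain with C8 and C3 at its two ends.

The reaction as drawn is `O=[N+]([O-])c1cccc(/[CH:8]=[CH:2]\[O:9][CH2:6][CH:1]=[CH2:3])c1>>O=[N+]([O-])c1cccc([C@H:8]([CH2:3][CH:1]=[CH2:6])[CH:2]=[O:9])c1`. C8-C3 forms and O9-C6 breaks. C2-O9 rises to a double bond and C6-C1 rises to a double bond, while C8-C2 drops to a single bond and C1-C3 drops to a single bond. C2 ends as an aldehyde carbon, and C8 ends as a stereocentre bearing the aryl ring, the aldehyde carbon, the allyl group and a hydrogen.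

Both paths make and break these same bonds, and they go by different names. At the saddle point of each, the reacting atoms form a ring of six atoms. On the chair path that ring lies roughly as in the chair form of cyclohexane, and on the boat path roughly as in the boat form. The products are drawn as mirror images, `C=CC[C@@H](C=O)c1cccc([N+](=O)[O-])c1` for the chair path and `C=CC[C@H](C=O)c1cccc([N+](=O)[O-])c1` for the boat path, but the hand drawn at C8 is arbitrary: the reactant is achiral, and each path gives both enantiomers equally.

From these structures the forecaster expected that the chair path would have the lower barrier. The forecaster reasoned that the chair would keep the two developing pi systems staggered, while the boat would bring the C2-O9 and C6-C1 fragments into an eclipsed arrangement. The forecaster argued that the cis aryl group would sit pseudo-axially in the chair, and that this would cost part of the chair's advantage without erasing it. The forecaster judged that the nitro group would act equally on both paths. The forecaster reasoned that the unsubstituted allyl part would give the boat no help. The forecaster expected that the gap would be reduced from the value typical of trans-configured systems because of the cis aryl group.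

Here the level is ωB97M-V/def2-TZVP//B3LYP-D3(BJ)/def2-SVP in the gas phase, energies are told in electronic energy and a barrier is measured from the reactant at its lowest located minimum, save where something else is named. As for the two barriers, the blind forecast that the chair path would have the lower barrier holds: the barrier in electronic energy above the reactant at its lowest located minimum at ωB97M-V/def2-TZVP//B3LYP-D3(BJ)/def2-SVP in the gas phase on the chair path, 32.0 kcal/mol, is lower than that on the boat path, 36.8 kcal/mol. The size of the gap comes next: the blind forecast of 3.5 kcal/mol for the gap by which the chair path would lie below the other, both barriers taken in electronic energy above the reactant at its lowest located minimum at ωB97M-V/def2-TZVP//B3LYP-D3(BJ)/def2-SVP in the gas phase, came out 1.3 kcal/mol too small, which counts as a hit.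

In the calculation, the chair path is favoured over the boat path, of the paths computed: the barrier in electronic energy above the reactant at its lowest located minimum at ωB97M-V/def2-TZVP//B3LYP-D3(BJ)/def2-SVP in the gas phase of the boat path lies 4.8 kcal/mol above that of the chair path.

Where do the two saddle points stand, and how far have the bonds come? For this question, the bond orders are of Wiberg's kind, in the IAO basis and the charges are IAO charges, at B3LYP-D3(BJ)/def2-SVP. The transition state is central in both paths. The two paths are about the same in the mean share of their change in bond order that the two forming and breaking bonds have made, the charge on C8, the charge on O9, the charge on C6 and the charge on C3, all at the transition state.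

The next question concerns the balance between the two bonds drawn as forming and breaking, C8-C3 and O9-C6. At the chair transition state, O9-C6 is further along than C8-C3, and at the boat transition state, C8-C3 is less advanced than O9-C6. Set side by side, the two saddle points give this comparison: the synchronicity at the boat transition state, 0.54, is smaller than that at the chair transition state, 0.61.

Now the two products, which carry the same groups on C8. The reaction energy in electronic energy between the reactant and the product, each at its lowest located minimum at ωB97M-V/def2-TZVP//B3LYP-D3(BJ)/def2-SVP in the gas phase on the chair path, -14.6 kcal/mol, and that on the boat path, -14.6 kcal/mol, are about the same.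

Finally, the barrier in electronic energy above the reactant at its lowest located minimum at B3LYP-D3(BJ)/def2-SVP in the gas phase on the chair path, 26.2 kcal/mol, is lower than that on the boat path, 29.8 kcal/mol.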